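Note to self on this one. What the forecaster could see: the structures, the bonds that change, the level, the medium and what was asked. What it could not see: any number from the calculation.

The step as drawn is `CCC[S@@:5](=[O:8])[S:2][CH2:9]C>>CCC[S:5][OH:8].C[CH:9]=[S:2]`.

The step drawn here, read from left to right, is a syn elimination of a thiosulfinate over five centres, giving a thiocarbonyl compound and a sulfenic acid.

Reading the left side atom by atom: S5 carries the propyl chain, a double bond to O8 and a single bond to S2. S2 is joined on its other side to C9, the methylene carbon of an ethyl group, and H9 is one of the hydrogens on C9. Reading across the arrow, H9-C9 and S2-S5 break and H9-O8 forms. C9-S2 rises to a double bond and S5-O8 drops to a single bond. The reacting atoms H9, O8, S5, S2 and C9 make a ring of five atoms at the transition state. The right side holds two separate molecules: the propyl chain stays on S5 in the sulfenic acid, and the methyl group stays on C9 in the thiocarbonyl compound.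

Now the forecaster's line of thought, from the structures alone. The forecaster pictured O8 reaching back over the sulfur-sulfur link to H9. It reasoned that S2-S5 would lengthen and break as H9 moved across. The forecaster thought the sulfur-sulfur bond was long and weak. It also judged the sulfinyl oxygen to be a good internal base. The forecaster expected a barrier lower than that of a sulfoxide eliminating across a carbon-carbon fragment, and it guessed a figure for that barrier. The forecaster reasoned that both products were reactive and not strongly stabilized. It inferred that this should put the transition state around the middle of the path. It expected the hydrogen transfer to sit around its midpoint at the transition state, with a matching H9-O8 distance. The forecaster expected S2-S5 to be considerably stretched and still unbroken at that point. It argued that bond making and bond breaking should proceed together. The forecaster concluded that the transition state should be central.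

Now the calculation, energy first. Unless the sentence names something else, read every energy as electronic energy at ωB97M-V/def2-TZVP on geometries from B3LYP-D3(BJ)/def2-SVP in the gas phase and every barrier as measured from the minimum at the reactant end of the path. The climb from the thiosulfinate comes out as a barrier of 28.1 kcal/mol at ωB97M-V/def2-TZVP//B3LYP-D3(BJ)/def2-SVP in the gas phase, in electronic energy, above the minimum at the reactant end of the path. The blind forecast of 28.0 kcal/mol for the barrier in electronic energy above the minimum at the reactant end of the path at ωB97M-V/def2-TZVP//B3LYP-D3(BJ)/def2-SVP in the gas phase was 0.1 kcal/mol too low, which counts as a hit. The whole step carries a 17.9 kcal/mol reaction energy at ωB97M-V/def2-TZVP//B3LYP-D3(BJ)/def2-SVP in the gas phase, in electronic energy, between the minima at the two ends of the path.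

Geometry next, starting at the sulfur-sulfur link. The optimised reactant has S2-S5 at 2.22 Å at the reactant end of the path. The saddle point has S2-S5 at 2.60 Å at the transition state. The forecast of 2.60 Å for S2-S5 was exactly right, which counts as a hit.

Then the hydrogen in transit. On the carbon side the reactant has H9-C9 at 1.10 Å at the reactant end of the path, and the saddle point has H9-C9 at 1.39 Å at the transition state. On the oxygen side the same structure has H9-O8 at 1.21 Å. The forecast of 1.35 Å for H9-O8 was 0.14 Å too long. The sulfenic acid ends up with H9-O8 at 0.98 Å at the product end of the path.

Lengths alone leave open how the electrons are shared out, so on to bond orders and charges. The bond orders are of Wiberg's kind, in the IAO basis and the charges are IAO charges, at B3LYP-D3(BJ)/def2-SVP. The three drawn bonds at the saddle point come to an H9-O8 bond order of 0.47 at the transition state, an H9-C9 bond order of 0.41 and an S2-S5 bond order of 0.41. The bond order of H9-C9 at the transition state, 0.41, and that of S2-S5, 0.41, are about the same. Beside them stand a C9-S2 bond order of 1.37 at the transition state and an S5-O8 bond order of 1.09.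

Charges, each atom beside its own starting value. The sulfur holding the oxygen goes from S5 with a charge of 0.94 e at the reactant end of the path to S5 with a charge of 0.66 e at the transition state. The oxygen goes from O8 with a charge of -0.81 e at the reactant end of the path to O8 with a charge of -0.64 e at the transition state. The migrating hydrogen goes from H9 with a charge of 0.15 e at the reactant end of the path to H9 with a charge of 0.24 e at the transition state.

How far has each bond come at the saddle point? H9-O8 has covered 57% of the way to its product bond order, and H9-C9 has covered 58% of the way to its product bond order. S2-S5 has covered 52% of the way to its product bond order. At the transition state, H9-C9 and H9-O8 are about equally far along, and along the path H9-C9 and H9-O8 change together. The three forming and breaking bonds have made 56% of their change in bond order on average at the transition state, with a synchronicity of 0.97 at the transition state. The path runs in one stage. The blind forecast that the transition state would be central holds: the transition state is central.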